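Here are the drawn structures, with labels on the reacting atoms: `[Cl:5][c:4]1nc(/C=C/c2cc(c(c(c2)OC)OC)OC)nc(NC(C)C)c1.c1c[c:6](ccc1)[O-:2]>>c1c(/C=C/c2nc(c[c:4]([O:2][c:6]3ccccc3)n2)NC(C)C)cc(c(c1OC)OC)OC.[Cl-:5]`. C4 belongs to a six-membered ring that holds two nitrogens. It carries Cl5, and its neighbours in the ring are one nitrogen and one carbon that bears hydrogen. The carbon beyond that neighbour carries the isopropylamino group, and the carbon beyond the neighbouring nitrogen carries the alkenyl chain with its trimethoxyphenyl ring. O2 carries the formal negative charge of the phenoxide and is bonded to C6 of a benzene ring.

In kind, the step is an attack by an anion at an aromatic carbon that carries a halogen.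

Read off the drawing, C4-O2 forms and C4-Cl5 breaks. How long are the two bonds at the saddle point?

The substrate has a C4-Cl5 separation of 1.75 Å at the reactant end of the path. The optimised structures show 1.82 Å for C4-O2 and 1.80 Å for C4-Cl5 in the transition state, and C4-O2 at 1.37 Å at the path's product end.

A second measure of the bonds comes from their orders, and GFN2-xTB supplied both the charges and the Wiberg bond orders. What do they give for the two drawn bonds? The saddle point has a C4-O2 bond order of 0.46 in the transition state beside a C4-Cl5 bond order of 0.87. The bond from O2 to its own ring carries a C6-O2 bond order of 1.22.

Which partner supplies the electrons for the new bond? In the calculation, the phenoxide has given up charge at the saddle point, and the substrate has taken up charge at the saddle point.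

How high does the barrier lie? Now the energies: the measure is gas-phase free energy (1 atm, 298 K, low modes after Grimme), from the complex of the two partners, if nothing else is said. The energies and structures were computed with OrbMol v2, a neural network potential. For this step the calculation yields a barrier of 14.2 kcal/mol. The path started from one initial conformer.

Where does the step finish? The computed step has a reaction energy that comes to -34.1 kcal/mol between the minima at either end, where the products remain together as one complex. The potential approximates ωB97M-V in def2-TZVPD. The energy of the saddle point was lowered by three tenths of a kcal/mol, to agree with DFT on steps of this kind.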